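`C/[CH:1]=[CH:9]/[CH2:3][CH2:4]/[CH:2]=[CH:7]/c1ccc(Cl)cc1`

Groups first. C1 carries a methyl group, C7 carries a para-chlorophenyl group, and C3 and C4 are the two methylene carbons in the middle of the chain. C9 sits between C1 and C3, and C2 sits between C4 and C7. The step as drawn: `C/[CH:1]=[CH:9]/[CH2:3][CH2:4]/[CH:2]=[CH:7]/c1ccc(Cl)cc1>>C[C@@H:1]([CH:9]=[CH2:3])[C@H:7](c1ccc(Cl)cc1)[CH:2]=[CH2:4]`. As drawn, from left to right, this step is a Cope rearrangement.

Reading the two sides against each other, C1-C7 forms and C3-C4 breaks. C9-C3 rises to a double bond and C4-C2 rises to a double bond, while C1-C9 and C2-C7 each drop to a single bond. In the product C1 and C7 are neighbours, each still bearing its group. The calculation has the six reacting atoms in a boat at the transition state, roughly as in the boat form of cyclohexane.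

From the structures alone, the forecaster reasoned that the boat shape should cost extra energy over a chair and that the aryl group should lower the barrier somewhat. The forecaster reasoned that the step should run in one stage through a single transition state. The forecaster assumed the substituents to be balanced between the two ends and expected a central transition state. The aryl group was thought to give the transition state more bond-forming character, so the forecaster expected C1-C7 to change ahead of C3-C4.

Now the conventions for these notes: unless the sentence names something else, read every energy as electronic energy at B3LYP-D3(BJ)/def2-SVP in the gas phase and every barrier as measured from the minimum at the reactant end of the path. Bond orders are Wiberg bond orders in the IAO basis.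

Where does the transition state lie? The transition state comes at 52% of the stretch of the path in which the bonds change. The two bonds to watch at that point are C1-C7 and C3-C4. 52% of the way along the stretch of the path in which the bonds change, the electronic energy at B3LYP-D3(BJ)/def2-SVP in the gas phase lies 39.3 kcal/mol above the minimum at the reactant end of the path; C1-C7 measures 2.34 Å (bond order 0.34), C3-C4 measures 2.43 Å (0.27).

On the height of the climb, the calculation puts a 47.4 kcal/mol barrier at ωB97M-V/def2-TZVP//B3LYP-D3(BJ)/def2-SVP in the gas phase, in electronic energy, above the minimum at the reactant end of the path. Beside it stands a 39.3 kcal/mol barrier at B3LYP-D3(BJ)/def2-SVP in the gas phase, in electronic energy, above the minimum at the reactant end of the path. The blind forecast of 33.0 kcal/mol for the barrier in electronic energy above the minimum at the reactant end of the path at B3LYP-D3(BJ)/def2-SVP in the gas phase was 6.3 kcal/mol too low.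

Do C1-C7 and C3-C4 change together or one after the other? The blind forecast that C1-C7 would change before C3-C4 along the path does not hold: along the path C1-C7 lags behind C3-C4. In the calculation, C3-C4 reaches half of its change at 36% of the stretch of the path in which the bonds change, and C1-C7 reaches half of its change at 62% of that stretch.

As for the position of the saddle point, the blind forecast that the transition state would be central holds: at the transition state the two forming and breaking bonds stand, on average, at 54% of their change in bond order; under 40% counts as early and over 60% as late, so it is central; the per cent of the stretch measures something else, the place on the way. The blind forecast that the path would run in one stage holds: the path has a single stage.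

Now C1-C7 and C3-C4 once more, at a point on the far side of the saddle. 96% of the way along the stretch of the path in which the bonds change, the electronic energy at B3LYP-D3(BJ)/def2-SVP in the gas phase lies 25.2 kcal/mol above the minimum at the reactant end of the path; C1-C7 measures 1.76 Å (bond order 0.83), C3-C4 measures 2.83 Å (0.02). At 96% of that stretch the path is not yet at its end: the energy there lies 17.2 kcal/mol above the minimum at the product end of the path. The calculation gives a reaction energy of 8.0 kcal/mol at B3LYP-D3(BJ)/def2-SVP in the gas phase, in electronic energy, between the minima at the two ends of the path.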